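At the reactant end of the path, before any bond has started to change, the two partners stand as they do on the left of this reaction: `c1cc([CH:8]=[CH2:6])cs1.Fc1cc(F)cc([C:2](=[O:10])[O:9][OH:5])c1>>c1cc([C@@H:8]2[CH2:6][O:5]2)cs1.Fc1cc(F)cc([C:2]([OH:10])=[O:9])c1`.

The step drawn here, read from left to right, is an epoxidation of an alkene by a peracid (the Prilezhaev reaction).

The alkene partner is `[CH2:6]=[CH:8]c1ccsc1`: a thiophene ring with a vinyl group on a ring carbon that has no bond to sulfur. Its two vinyl carbons are the reacting ones, joined by the double bond C6-C8. C8 is the inner end, bearing one hydrogen and the thiophene ring directly. C6 is the outer end, a methylene end with two hydrogens and no other group.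

The oxygen comes from `[O:10]=[C:2]([O:9][OH:5])c1cc(F)cc(F)c1`. Its benzene ring carries two fluorine atoms, each meta to the ring carbon that holds the peracid group, and neither stands next to a reacting atom. In the peracid group, C2 is bonded to the benzene ring, double-bonded to O10 and single-bonded to O9. O9 is bonded to O5, and O5 bears H5.

Three bonds form and two break. O5-O9 breaks, and O5 goes over to the alkene as C6-O5 and C8-O5 form. C6-C8 drops to a single bond. O5-H5 breaks and H5-O10 forms, which carries the hydrogen across to the oxygen that began as the carbonyl oxygen. C2-O10 drops to a single bond, and O9-C2 rises to a double bond. O9 and O10 thereby trade roles: O10 ends as the hydroxyl oxygen and O9 as the carbonyl oxygen. All eight changes belong to this one step, from the two partners to the two products.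

On the right stands `c1cc([C@@H:8]2[CH2:6][O:5]2)cs1`, an epoxide: a three-membered ring of two carbons and one oxygen, with the thiophene ring on one of those carbons. In it C8 keeps the thiophene ring and one hydrogen, and C6 keeps its two hydrogens. Beside it stands `O=C(O)c1cc(F)cc(F)c1`, the carboxylic acid, with both fluorine atoms in their places on the benzene ring.

A bond's progress is the share made of its change in Wiberg bond order from end to end of the path; the energies, electronic, in the gas phase, at B3LYP-D3(BJ)/def2-SVP, count from the complex of the two partners.

This step's barrier is 20.8 kcal/mol and its reaction energy -49.3 kcal/mol.

The saddle point in numbers: C6-O5 1.99 Å (bond order 0.35), C8-O5 2.34 Å (bond order 0.17), H5-O10 1.69 Å (bond order 0.13), O5-H5 1.00 Å (bond order 0.74) and O5-O9 1.80 Å (bond order 0.54).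

There the several forming and breaking bonds have come 23% of their way on the mean; in its class, 120 steps computed alike, the median is 28% and eight of ten lie between 23% and 32%: this step lies at the lower edge of that span, within a point of its end.

Up to a reaction energy of -52.6 kcal/mol, their median, these steps make up the more downhill half, with saddle points at a median of 27%; the other half at 29%: in this class the bonds have come less far at the saddle points of the more downhill steps; this step is of the less downhill half.

Three classes computed alike, in the order of their median reaction energies, each with that median and with the median of how far the bonds have come at its saddle points: this step's class, 120 steps: -52.6 kcal/mol, 28%; a 1,3-dipolar cycloaddition of an azimine to an alkene, 45 steps: -26.9 kcal/mol, 39%; an ester pyrolysis (syn elimination of an acid from a carboxylic or carbonic ester), 54 steps: +9.6 kcal/mol, 53%.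

On a next step of this step's class allow for 5 points to either side of the class's median: eight of ten or more of its steps lie within that; less far the more downhill that next step is.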